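`CO[C:9](=[CH2:2])[O:7][CH2:3][C:6](c1ccc(F)cc1)=[CH2:5]`

Study notes, one change on C6. The drawn reactions: `CO[C:9](=[CH2:2])[O:7][CH2:3][C:6](c1ccc(F)cc1)=[CH2:5]>>CO[C:9]([CH2:2][CH2:5][C:6](c1ccc(F)cc1)=[CH2:3])=[O:7]` is the 4-fluorophenyl member and `CO[C:9](=[CH2:2])[O:7][CH2:3][C:6](C(=O)N(C)C)=[CH2:5]>>CO[C:9]([CH2:2][CH2:5][C:6](C(=O)N(C)C)=[CH2:3])=[O:7]` is the dimethylcarbamoyl member. Read off the drawing: C9 carries the methoxy group, O7 and the methylene end C2. O7 is joined to C3, C3 to C6, and C6 to the methylene end C5. The varied group stands on C6. C6 is next to C5, which gains a bond, and next to C3, which loses one, while C6 itself keeps its three neighbours. Everything else in the two reactants is identical. C2-C5 forms and O7-C3 breaks. C9-O7 rises to a double bond, and so does C3-C6, while C2-C9 and C6-C5 each drop to a single bond. At the transition state the reacting atoms form a ring of six atoms, a boat in both members.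

What would one expect from the structures alone? The forecaster reasoned that C2 would attack C5 as a nucleophile in a polarized transition state. A conjugating acceptor on C6 should make C5 a better electrophile. The dimethylcarbamoyl group was thought to be a genuine acceptor of that kind. The 4-fluorophenyl group should conjugate with the allyl fragment and act as neither a strong donor nor a strong acceptor. Both groups should help the step, and the carbonyl should help more. The forecaster expected the dimethylcarbamoyl member to have the lower barrier and guessed a size for the gap.

The level is ωB97M-V/def2-TZVP//B3LYP-D3(BJ)/def2-SVP in the gas phase, the energies are given in electronic energy and a barrier is counted from the reactant at its lowest located minimum, unless something else is named. The order of the two barriers: the blind forecast that the dimethylcarbamoyl member would have the lower barrier holds: the barrier in electronic energy above the reactant at its lowest located minimum at ωB97M-V/def2-TZVP//B3LYP-D3(BJ)/def2-SVP in the gas phase for the 4-fluorophenyl member, 26.6 kcal/mol, is higher than that for the dimethylcarbamoyl member, 24.3 kcal/mol. The blind forecast of 2.0 kcal/mol for the gap by which the dimethylcarbamoyl member would lie below the other, both barriers taken in electronic energy above the reactant at its lowest located minimum at ωB97M-V/def2-TZVP//B3LYP-D3(BJ)/def2-SVP in the gas phase, came out 0.3 kcal/mol too small, which counts as a hit. The gap itself, for later use: the barrier in electronic energy above the reactant at its lowest located minimum at ωB97M-V/def2-TZVP//B3LYP-D3(BJ)/def2-SVP in the gas phase of the 4-fluorophenyl member lies 2.3 kcal/mol above that of the dimethylcarbamoyl member.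

Now the two saddle points. By bond order is meant the Wiberg bond order in the IAO basis, by charge the IAO charge, at B3LYP-D3(BJ)/def2-SVP. The group stands on C6, and C5 is a neighbour of C6. The next bond to ask about is C2-C5. C2-C5 at the transition state of the dimethylcarbamoyl member, 2.25 Å, is shorter than that bond at the transition state of the 4-fluorophenyl member, 2.49 Å. C3 is the other neighbour of C6, and the bond to look at there is O7-C3. O7-C3 at the transition state of the dimethylcarbamoyl member, 1.69 Å, is shorter than that bond at the transition state of the 4-fluorophenyl member, 1.84 Å.

How far has each bond come? The transition state is early in both members. Member by member, at the transition state of the dimethylcarbamoyl member, C2-C5 and O7-C3 are about equally far along, and at the transition state of the 4-fluorophenyl member, C2-C5 is less advanced than O7-C3.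

On to the atoms of the breaking bond. The charge on O7 at the transition state of the dimethylcarbamoyl member, -0.40 e, is more positive than that at the transition state of the 4-fluorophenyl member, -0.44 e. At the carbon end, the charge on C3 at the transition state of the 4-fluorophenyl member, -0.10 e, is more negative than that at the transition state of the dimethylcarbamoyl member, -0.07 e. For the atoms of the forming bond, the two members are about the same in the charge on C2 and the charge on C5, all at the transition state.

Where the step ends: the reaction energy in electronic energy between the reactant and the product, each at its lowest located minimum at ωB97M-V/def2-TZVP//B3LYP-D3(BJ)/def2-SVP in the gas phase for the dimethylcarbamoyl member, -39.1 kcal/mol, is lower than that for the 4-fluorophenyl member, -36.6 kcal/mol. For the same two members I also note that the barrier in electronic energy above the reactant at its lowest located minimum at B3LYP-D3(BJ)/def2-SVP in the gas phase for the dimethylcarbamoyl member, 18.5 kcal/mol, is lower than that for the 4-fluorophenyl member, 21.8 kcal/mol.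

Does the O7-C3 distance go along with the barrier here?

In this pair the lower barrier in electronic energy above the reactant at its lowest located minimum at ωB97M-V/def2-TZVP//B3LYP-D3(BJ)/def2-SVP in the gas phase goes with the shorter O7-C3 distance at the transition state.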